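Read the groups off the drawing of the step: `Clc1ccc([CH:5]=[N+:7]=[N-:2])cc1.FC(F)[C:8]#[CH:3]>>FC(F)[C:8]1=[CH:3][C@@H:5](c2ccc(Cl)cc2)[N:7]=[N:2]1`.

The step drawn here, read from left to right, is a 1,3-dipolar cycloaddition of a diazo compound to an alkyne.

In the diazo compound `[N-:2]=[N+:7]=[CH:5]c1ccc(Cl)cc1`, the carbon C5 carries one hydrogen and a phenyl ring, and that ring bears a chlorine at the position para to C5. C5 is doubly bonded to N7, which has a formal positive charge, and N7 is doubly bonded to the end atom N2, which has a formal negative charge. The alkyne `[CH:3]#[C:8]C(F)F` has a triple bond between C3 and C8. C3 is the terminal carbon and carries one hydrogen. C8 carries the difluoromethyl group, whose carbon holds two fluorines and one hydrogen. The phenyl ring is attached directly to the reacting atom C5, with its chlorine at the far end of that ring, and the fluorines stand one carbon away from the reacting atom C8.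

Two bonds form. C5-C3 joins the carbon of the diazo compound to the terminal carbon of the alkyne, and N2-C8 joins the end nitrogen to the alkyne carbon that bears the difluoromethyl group. C5-N7 drops to a single bond. C3-C8, triple in the alkyne, is drawn double in the product. The product `FC(F)[C:8]1=[CH:3][C@@H:5](c2ccc(Cl)cc2)[N:7]=[N:2]1` contains a five-membered ring. The diazo compound gives three of its atoms, C5, N7 and N2, and the alkyne gives two, C3 and C8. In this ring C5 is a saturated carbon that holds its hydrogen and its chlorophenyl group, and it is drawn as a stereocentre of one configuration. C3, with its hydrogen, stands between C8 and C5. C8 holds the difluoromethyl group and is bonded to N2. The formal charges of the diazo compound are absent from the drawing of the product. The chlorophenyl group and the difluoromethyl group take no part in the drawn bond changes: no bond inside either is made or lost. At the saddle point, the reacting atoms form a ring of five atoms.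

A bond's progress is the share made of its change in Wiberg bond order from end to end of the path; the energies, electronic, in the gas phase, at B3LYP-D3(BJ)/def2-SVP, count from the complex of the two partners. 16.4 kcal/mol up to the saddle point, -45.6 kcal/mol from end to end of the path. The saddle point has C5-C3 at 2.22 Å (bond order 0.31) and N2-C8 at 2.32 Å (bond order 0.24). 26%: so far, on the mean, the two forming bonds have come at the saddle point; over 277 steps of the class, computed alike, the median is 26%, and the middle eight tenths run from 23% to 29%: this step lies inside that span. Halved at the median of their reaction energies, -44.4 kcal/mol, these steps show a median of 25% at the saddle points of the more downhill half and of 28% in the other half: in this class the bonds have come less far at the saddle points of the more downhill steps; this step is of the more downhill half. Three classes computed alike, in the order of their median reaction energies, each with that median and with the median of how far the bonds have come at its saddle points: this step's own class, 277 steps: -44.4 kcal/mol, 26%; 54 steps of the kind a 1,4-shift of a hydrogen from the syn alkyl group of a carbonyl oxide to its end oxygen: -17.3 kcal/mol, 44%; 133 steps of the kind an uncatalysed transfer of two hydrogens from an alcohol to a carbonyl group: +6.0 kcal/mol, 51%. Eight of ten or more of the steps of this step's class keep within 3 points of its median; allow for as much on a next step of the class; less far the more downhill that next step is.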